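`C=CC[N+:2](=[CH2:9])[O-:4].C1CC1[CH:6]=[CH2:1]>>C=CC[N:2]1[CH2:9][CH2:1][C@H:6](C2CC2)[O:4]1`

`C=CC[N+:2](=[CH2:9])[O-:4].COC(=O)[CH:6]=[CH2:1]>>C=CC[N:2]1[CH2:9][CH2:1][C@@H:6](C(=O)OC)[O:4]1`

The pair shown is made of two reactions of a single class: from left to right as drawn, a 1,3-dipolar cycloaddition of a nitrone to an alkene each time.

Both reactions start from the same nitrone, which has an allyl group on N2, an oxygen O4 on that nitrogen, and a double bond from N2 to C9. N2 carries a formal plus charge and O4 a formal minus charge. On the left-hand side of the cyclopropyl member this nitrone stands beside vinylcyclopropane, and on the left-hand side of the methoxycarbonyl member beside methyl acrylate. In each alkene a terminal methylene carbon, C1, is double-bonded to C6.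

The right-hand side of each reaction is a single molecule built on a five-membered ring that runs N2, C9, C1, C6, O4 and back to N2. Two bonds are new there: C9-C1 and O4-C6. C9-N2 drops to a single bond, C1-C6 drops to a single bond, and the formal charges on N2 and O4 are gone.

The one group that changes is the one on C6: a cyclopropyl ring in the cyclopropyl member, a methyl ester in the methoxycarbonyl member. On the left-hand side it sits on an alkene carbon, and on the right-hand side on the ring carbon bonded to O4. Either way it stands directly on an atom whose bonds change.

Reactants and products keep the structures optimised at B3LYP-D3(BJ)/def2-SVP, where their harmonic frequencies are computed as well; two reaction energies within 1.0 kcal/mol of each other are too close to call; otherwise the more negative one is named as the lower; either member's reaction energy is a difference between the separate, relaxed molecules of the two sides: right-hand side less left-hand side; the reaction energies compared come from the single level B3LYP-D3(BJ)/def2-SVP, for the gas phase; the conditions behind a free energy are an ideal gas at 1 atm for each molecule, and 298.15 K; where two molecules become one, the free motion of two is traded for vibration in one, and the entropy so lost puts the reaction energy in free energy above the electronic one.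

In electronic energy, -32.2 kcal/mol is computed as the reaction energy of the cyclopropyl member, -30.6 kcal/mol as that of the methoxycarbonyl member; the two differ by 1.6 kcal/mol, with the cyclopropyl member the lower.

Taken in free energy, the reaction energy is -14.9 kcal/mol in the cyclopropyl member's case and -13.4 kcal/mol in the methoxycarbonyl member's; the two differ by 1.5 kcal/mol, with the cyclopropyl member the lower.

The difference, the methoxycarbonyl member's reaction energy less the cyclopropyl member's, is itself a reaction energy: that of a formal exchange, the methoxycarbonyl member's reaction run forwards and the cyclopropyl member's run backwards.

From electronic energy to free energy, +17.3 kcal/mol is the shift of the cyclopropyl member's reaction energy and +17.2 kcal/mol that of the methoxycarbonyl member's: the difference goes from +1.6 kcal/mol to +1.5 kcal/mol, a change of 0.1 kcal/mol.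

Within the class (286 counted pairs from 353 reactions), signs aside, the median is 17.5 kcal/mol for a reaction energy's shift and 0.5 kcal/mol for a difference's change, and 1.0 kcal/mol bounds the change in eight pairs out of ten; for the 195 pairs that can be ranked in electronic energy, the ranking in free energy is the same in 174, reversed in none and too close to call in 21; this pair was itself counted.

Looking ahead to the next pair of this class, the difference in electronic energy is kept as the estimate in free energy, with 1.0 kcal/mol either way covering eight cases out of ten; the ranking is kept in 174 of 195 ranked pairs; for a single reaction energy the median shift is 17.5 kcal/mol, two times the difference's 0.5 kcal/mol or more; what is measured is the change of the kind of energy, not the error of the harmonic treatment.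

For this pair the rule is off by 0.1 kcal/mol, a miss within the 1.0 kcal/mol that covers eight pairs in ten; the cyclopropyl member stays the lower member, in electronic energy and in free energy.

How often such an estimate holds was counted on some computed cases of the class; for further cases it may hold less often.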